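What sits on the reacting atoms? In the reactant `C[C@@H](O)[CH2:6][O+:5]=[C-:3]N` the carbon C3 carries an amino group and is bonded to the oxygen O5. As drawn, C3 has a formal negative charge and O5 a formal positive one. O5 is bonded in turn to the methylene carbon C6. Next to C6 stands a carbon that bears a hydroxyl group and a methyl group. The product `C[C@@H](O)[CH2:6][C:3](N)=[O:5]` is a primary amide with the same hydroxyl-bearing carbon next to C6.

Which bonds have to change? C6-O5 breaks and C6-C3 forms. The methylene carbon leaves the oxygen for the neighbouring carbon, and the three reacting atoms form a ring of three at the transition state. In the drawn product O5 is the carbonyl oxygen on C3.

What would one expect from the structures alone? The forecaster reasoned that lone-pair donation from the amino and alkoxy groups stabilises the reactant, and that the barrier should pay for losing this. It thought that the empty orbital on C3 would let C6 slide over to it, so the barrier should stay moderate. The forecaster argued that the amino group makes this orbital a poor acceptor and that the bond from oxygen to C6 is fairly strong. The hydroxyl and methyl groups were expected to be spectators. For the geometry, the forecaster pictured C6 bridging O5 and C3, with the old bond clearly stretched and the new one still long. It judged that the cleavage would be the more advanced of the two events.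

How long are the two bonds at the saddle point? For reference, the calculation gives C6-O5 at 1.42 Å in the reactant as the data set optimised it, and it gives C6-C3 at 1.52 Å in the product as the data set optimised it. At the saddle point it finds lengths of 1.78 Å for C6-O5 and 1.87 Å for C6-C3 at the transition state. On the breaking bond: the forecast of 1.90 Å for C6-O5 is 0.12 Å longer than the calculated value and counts as a hit. On the forming bond: the forecast of 2.05 Å for C6-C3 is 0.18 Å longer than the calculated value.

How far has each bond changed there? A word on the measures comes before the answer: charges are IAO charges and bond orders are Wiberg bond orders in the IAO basis, at B3LYP-D3(BJ)/def2-SVP on the data set's geometries. The calculation finds C6-O5 with a bond order of 0.45 at the transition state and C6-C3 with a bond order of 0.49. Set against the two sides, C6-O5 has made 56% of its change in bond order, and C6-C3 has made 50% of its change in bond order. On the two changing bonds: the blind forecast that C6-O5 would be further along than C6-C3 at the transition state has the numbers leaning in its favour: they put C6-O5 ahead, though not by enough on every measure for a firm call. The third bond of the ring appears as C3-O5 with a bond order of 1.40 at the transition state.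

Where does the saddle point stand between the two sides? By the calculated bond orders, on average the two forming and breaking bonds stand at 53% of their change in bond order, and the saddle point is central.

Where does the charge sit in the three-membered ring? For the oxygen the calculation gives a charge of -0.31 e on O5 in the reactant as the data set optimised it and a charge of -0.43 e on O5 at the transition state. For the carbon that receives C6 it gives a charge of -0.04 e on C3 in the reactant as the data set optimised it and a charge of 0.12 e on C3 at the transition state.

How high is the barrier? The convention for the energies is this: barriers are counted from the reactant as the data set optimised it; unless something else is named they are given in electronic energy, in the gas phase, at ωB97X-D3/def2-TZVP. The data set of Grambow, Pattanaik and Green gives the geometries and the energies at ωB97X-D3/def2-TZVP; ours, on these geometries, are the bond orders, the charges and any energy named at B3LYP-D3(BJ)/def2-SVP; for the saddle point the set checked that the motion of the imaginary mode fits the bonds that change, and it reports no path followed down from it. The data set lists this step in the opposite direction: the side told here as the reactant is the one that it lists as the product, and the barrier told here is counted from the data set's own energies of the saddle point and of that side. The calculation gives a barrier in electronic energy at ωB97X-D3/def2-TZVP in the gas phase (above the reactant as the data set optimised it) that comes to 55.3 kcal/mol. On the height: the blind forecast of 30.0 kcal/mol for the barrier in electronic energy at ωB97X-D3/def2-TZVP in the gas phase (above the reactant as the data set optimised it) lies 25.3 kcal/mol under the calculated value.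

How do the two sides compare? The calculation gives a -54.8 kcal/mol reaction energy in electronic energy at ωB97X-D3/def2-TZVP in the gas phase (between the two sides as the data set optimised them). For the way back from the amide it gives a 110.1 kcal/mol reverse barrier in electronic energy at ωB97X-D3/def2-TZVP in the gas phase (above the product as the data set optimised it).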